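Which bonds have to be made and broken in `[F:5][C:7][Cl:2].Brc1ccc([SiH3:4])cc1>>Brc1ccc([SiH2:4][C@H:7]([F:5])[Cl:2])cc1`? I read them off the labels. C7-Si4 forms. C7-H4 forms. Si4-H4 breaks. That makes two bonds formed and one broken, and both new bonds end at C7. In the drawn reactant, C7 carries F5 and Cl2 and nothing else. H4 starts on Si4 and ends on C7. The ring with its bromine stays untouched. As drawn, from left to right, this step is an insertion of a singlet carbene into the Si-H bond of a hydrosilane.

I take the saddle point and the minima on both sides as optimised at B3LYP-D3(BJ)/def2-SVP, in the gas phase. Every other level here is a single point on those structures. Now I write down what is open. How high is the barrier at the level of the geometry? What does each other level give for that barrier? What does each level give for the reaction energy?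

Energies are given in electronic energy at B3LYP-D3(BJ)/def2-SVP in the gas phase and a barrier is counted from the complex of the two partners, unless something else is named. I start at the geometry's own level, where the calculation gives a barrier of 7.1 kcal/mol at B3LYP-D3(BJ)/def2-SVP in the gas phase, in electronic energy, above the complex of the two partners. Staying with that functional, I change the basis set and find a barrier of 9.3 kcal/mol at B3LYP-D3(BJ)/6-31G(d)//B3LYP-D3(BJ)/def2-SVP in the gas phase, in electronic energy, above the complex of the two partners. Now I change functional and basis set, and the calculation puts down a barrier of 3.3 kcal/mol at PBE0-D3(BJ)/def2-TZVP//B3LYP-D3(BJ)/def2-SVP in the gas phase, in electronic energy, above the complex of the two partners. One further level remains, and it returns a barrier of 12.2 kcal/mol at ωB97M-V/def2-TZVP//B3LYP-D3(BJ)/def2-SVP in the gas phase, in electronic energy, above the complex of the two partners.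

Now the reaction energies, in the same order. I begin again at the geometry's own level, with a -68.4 kcal/mol reaction energy at B3LYP-D3(BJ)/def2-SVP in the gas phase, in electronic energy, between the minima at the two ends of the path. The other basis set brings a -68.6 kcal/mol reaction energy at B3LYP-D3(BJ)/6-31G(d)//B3LYP-D3(BJ)/def2-SVP in the gas phase, in electronic energy, between the minima at the two ends of the path. The next level assigns the step a -72.1 kcal/mol reaction energy at PBE0-D3(BJ)/def2-TZVP//B3LYP-D3(BJ)/def2-SVP in the gas phase, in electronic energy, between the minima at the two ends of the path. The remaining level closes the series with a -67.8 kcal/mol reaction energy at ωB97M-V/def2-TZVP//B3LYP-D3(BJ)/def2-SVP in the gas phase, in electronic energy, between the minima at the two ends of the path.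

I go back to the barriers and set each one against the geometry's own level. With B3LYP-D3(BJ)/def2-SVP as the reference, B3LYP-D3(BJ)/6-31G(d)//B3LYP-D3(BJ)/def2-SVP gives a barrier, counted from the complex of the two partners, that is 2.2 kcal/mol higher, in electronic energy in the gas phase. Next, with B3LYP-D3(BJ)/def2-SVP as the reference, PBE0-D3(BJ)/def2-TZVP//B3LYP-D3(BJ)/def2-SVP gives a barrier, counted from the complex of the two partners, that is 3.8 kcal/mol lower, in electronic energy in the gas phase. Finally, with B3LYP-D3(BJ)/def2-SVP as the reference, ωB97M-V/def2-TZVP//B3LYP-D3(BJ)/def2-SVP gives a barrier, counted from the complex of the two partners, that is 5.1 kcal/mol higher, in electronic energy in the gas phase.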